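`Fc1ccc([C:7]#[N+:1][CH-:8]/[CH:2]=[CH:9]\[CH3:5])cc1`

One change only: the para carbon of the aryl ring on C7 carries a fluorine in one member and an acetyl group in the other, and nothing else differs. The 4-fluorophenyl reaction as drawn is `Fc1ccc([C:7]#[N+:1][CH-:8]/[CH:2]=[CH:9]\[CH3:5])cc1>>Fc1ccc(/[CH:7]=[N:1]/[CH:8]=[CH:2]\[CH:9]=[CH2:5])cc1`, and the 4-acetylphenyl member starts from `C/C=C\[CH-][N+]#Cc1ccc(C(C)=O)cc1` and runs the same step.

Reading the drawing: H5 starts on the methyl carbon C5 and ends on C7, so H5-C5 breaks and H5-C7 forms in the same step. Along the chain, C5-C9 rises to a double bond, C2-C8 rises to a double bond, C9-C2 drops to a single bond and N1-C7 drops from a triple to a double bond. The swapped group touches none of these atoms. It stands on the ring, with the ring carbons between it and C7, so the change is neither on a reacting atom nor next to one, but further off.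

Open questions, then. What does the swap do to the barrier? Does H5 sit in a different place between C5 and C7? Where does each step end?

Energies are given in electronic energy at ωB97M-V/def2-TZVP//B3LYP-D3(BJ)/def2-SVP in the gas phase and a barrier is counted from the minimum at the reactant end of the path, unless something else is named. In the calculation, from the 4-fluorophenyl member to the 4-acetylphenyl member the barrier in electronic energy above the minimum at the reactant end of the path at ωB97M-V/def2-TZVP//B3LYP-D3(BJ)/def2-SVP in the gas phase goes down by 2.1 kcal/mol, from 13.3 kcal/mol to 11.2 kcal/mol.

Transition states next, and throughout, by bond order is meant the Wiberg bond order in the IAO basis, at B3LYP-D3(BJ)/def2-SVP. The aryl group hangs on C7. The next bond to ask about is H5-C7, then H5-C5. Start with the distances: H5-C5 at the transition state of the 4-fluorophenyl member, 1.30 Å, is shorter than H5-C7, 1.44 Å. Turning to the acetyl partner, H5-C7 at the transition state of the 4-acetylphenyl member, 1.45 Å, is longer than H5-C5, 1.29 Å.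

How far has each bond come? At the transition state of the 4-fluorophenyl member, H5-C5 and H5-C7 are about equally far along, and at the transition state of the 4-acetylphenyl member, H5-C5 and H5-C7 are about equally far along. And where on the path does the saddle point lie? For this pair, the transition state is central in both members. Set side by side, the two members are about the same in the H5-C7 distance, the H5-C5 distance, the mean share of their change in bond order that the two forming and breaking bonds have made and the synchronicity, all at the transition state.

One question is left: where does the step end? Here the reaction energy in electronic energy between the minima at the two ends of the path at ωB97M-V/def2-TZVP//B3LYP-D3(BJ)/def2-SVP in the gas phase for the 4-fluorophenyl member, -24.8 kcal/mol, and that for the 4-acetylphenyl member, -25.5 kcal/mol, are about the same.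

Two barriers remain to read beside the pair above. The 4-fluorophenyl member has a barrier for the 4-fluorophenyl member of 10.5 kcal/mol in electronic energy above the minimum at the reactant end of the path at B3LYP-D3(BJ)/def2-SVP in the gas phase. The 4-acetylphenyl member has a barrier for the 4-acetylphenyl member of 10.2 kcal/mol in electronic energy above the minimum at the reactant end of the path at B3LYP-D3(BJ)/def2-SVP in the gas phase.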